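I start with the drawing: `N#C[C:5]#[N+:8][N-:9]c1ccccc1.C1C[C:6](=[O:3])C1>>N#C[C:5]1=[N:8][N:9](c2ccccc2)[C:6]2(CCC2)[O:3]1`. C5 carries the cyano group. N9 carries the phenyl ring. N8 stands between them with the positive charge, and N9 has the negative one. C6 is the carbonyl carbon of a four-membered carbon ring, and O3 is its oxygen. The step drawn here, read from left to right, is a 1,3-dipolar cycloaddition of a nitrile imine to a carbonyl group. Two bonds form: C5-O3 and N9-C6. O3-C6 drops to a single bond, and C5-N8 drops to a double bond. At the saddle point the reacting atoms form a ring of five atoms.

I fix where the structures come from. The saddle point and the minima on both sides were optimised at B3LYP-D3(BJ)/def2-SVP. Every other level is a single point on those geometries. How high is the barrier at each level? How far does each level stand from the geometry's own?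

I need a convention before any energy: unless something else is named, an energy here is an electronic energy at B3LYP-D3(BJ)/def2-SVP in the gas phase and a barrier is counted from the separated molecules. The calculation gives a barrier of 5.6 kcal/mol above the separated molecules, in electronic energy at B3LYP-D3(BJ)/def2-SVP in the gas phase. Now the single points. I take the same method with one basis set, then with another. The first shows a barrier of 4.3 kcal/mol above the separated molecules, in electronic energy at B3LYP-D3(BJ)/6-31G(d)//B3LYP-D3(BJ)/def2-SVP in the gas phase. The second carries a barrier of 8.8 kcal/mol above the separated molecules, in electronic energy at B3LYP-D3(BJ)/def2-TZVP//B3LYP-D3(BJ)/def2-SVP in the gas phase. I turn to the next method, again with two basis sets. One yields a barrier of 9.1 kcal/mol above the separated molecules, in electronic energy at M06-2X/6-311+G(d,p)//B3LYP-D3(BJ)/def2-SVP in the gas phase. The other yields a barrier of 11.0 kcal/mol above the separated molecules, in electronic energy at M06-2X/def2-TZVP//B3LYP-D3(BJ)/def2-SVP in the gas phase. The remaining level stands alone, with a barrier of 7.3 kcal/mol above the separated molecules, in electronic energy at ωB97M-V/def2-TZVP//B3LYP-D3(BJ)/def2-SVP in the gas phase.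

What about the two ends of the step? I begin again with the geometry's level, which has a -45.1 kcal/mol reaction energy between the separate, relaxed molecules of the two sides, in electronic energy at B3LYP-D3(BJ)/def2-SVP in the gas phase. The first single point shows a -44.9 kcal/mol reaction energy between the separate, relaxed molecules of the two sides, in electronic energy at B3LYP-D3(BJ)/6-31G(d)//B3LYP-D3(BJ)/def2-SVP in the gas phase. The second carries a -38.3 kcal/mol reaction energy between the separate, relaxed molecules of the two sides, in electronic energy at B3LYP-D3(BJ)/def2-TZVP//B3LYP-D3(BJ)/def2-SVP in the gas phase. On to the next method, which yields a -50.7 kcal/mol reaction energy between the separate, relaxed molecules of the two sides, in electronic energy at M06-2X/6-311+G(d,p)//B3LYP-D3(BJ)/def2-SVP in the gas phase. Its other basis set yields a -49.4 kcal/mol reaction energy between the separate, relaxed molecules of the two sides, in electronic energy at M06-2X/def2-TZVP//B3LYP-D3(BJ)/def2-SVP in the gas phase. The remaining level closes the series with a -52.8 kcal/mol reaction energy between the separate, relaxed molecules of the two sides, in electronic energy at ωB97M-V/def2-TZVP//B3LYP-D3(BJ)/def2-SVP in the gas phase.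

Now the shifts of the barrier, in the same order. I take the first single point: with B3LYP-D3(BJ)/def2-SVP as the reference, B3LYP-D3(BJ)/6-31G(d)//B3LYP-D3(BJ)/def2-SVP gives a barrier, counted from the separated molecules, that is 1.3 kcal/mol lower, in electronic energy in the gas phase. Then the second: with B3LYP-D3(BJ)/def2-SVP as the reference, B3LYP-D3(BJ)/def2-TZVP//B3LYP-D3(BJ)/def2-SVP gives a barrier, counted from the separated molecules, that is 3.2 kcal/mol higher, in electronic energy in the gas phase. I turn to the next method: with B3LYP-D3(BJ)/def2-SVP as the reference, M06-2X/6-311+G(d,p)//B3LYP-D3(BJ)/def2-SVP gives a barrier, counted from the separated molecules, that is 3.5 kcal/mol higher, in electronic energy in the gas phase. With its other basis set, with B3LYP-D3(BJ)/def2-SVP as the reference, M06-2X/def2-TZVP//B3LYP-D3(BJ)/def2-SVP gives a barrier, counted from the separated molecules, that is 5.4 kcal/mol higher, in electronic energy in the gas phase. And for the remaining level, with B3LYP-D3(BJ)/def2-SVP as the reference, ωB97M-V/def2-TZVP//B3LYP-D3(BJ)/def2-SVP gives a barrier, counted from the separated molecules, that is 1.7 kcal/mol higher, in electronic energy in the gas phase.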